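How far can the median of a class stand in for one of its members? To ask that of a real case, the case has to be read off its drawings before anything else.

The two reactants are `C/[CH:2]=[CH:1]\O` and `[H]/N=[CH:8]\[NH:9]O`, and the product is `[H]/N=[CH:8]\[C@H:2](C)[C@H:1](O)[NH:9]O`. In the second reactant C8 carries the imine nitrogen and is joined to N9, which bears a hydroxy group. In the product C8 sits on C2 and N9 sits on C1. So C2-C8 forms, C1-N9 forms, and N9-C8 breaks. C1-C2, drawn double in the enol, drops to a single bond. The four reacting atoms C1, C2, C8 and N9 form a ring of four atoms at the transition state.

What makes a class out of such an event, and how many reactions stand under its numbers? What makes these reactions one class: C2-C8 and C1-N9 form, N9-C8 breaks, and C1-C2 changes its bond order; two reactant molecules; the RGD1 data set, computed anew at B3LYP-D3(BJ)/def2-SVP. Nothing else is shared by rule. The numbers of the class are counted over 47 of the reactions of this class from the RGD1 data set that we have computed anew, each with a path of our own that joins its two ends.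

Before an energy can be quoted, its convention has to be known: barriers are counted from the complex of the two partners; unless something else is named they are given in electronic energy, in the gas phase, at ωB97M-V/def2-TZVP//B3LYP-D3(BJ)/def2-SVP. What is the anchor, then? The count over these reactions gives a median barrier of the class of 56.5 kcal/mol in electronic energy above the complex of the two partners. Beside it stands a median reaction energy of the class of -6.9 kcal/mol in electronic energy.

What does the card say for this one reaction when the reaction itself is kept out of the count? Here the class card's estimate of 56.4 kcal/mol for the barrier in electronic energy above the complex of the two partners at ωB97M-V/def2-TZVP//B3LYP-D3(BJ)/def2-SVP in the gas phase, made without this reaction, came out 2.5 kcal/mol too low. How reliable is that kind of estimate over the counted reactions? The same procedure carries a mean absolute error of 7.3 kcal/mol for the card's own estimate of the barrier in electronic energy (the median of the other members), each member left out in turn.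

What does the calculation of the case itself find? The saddle point of this reaction lies at a barrier of 58.9 kcal/mol in electronic energy above the complex of the two partners at ωB97M-V/def2-TZVP//B3LYP-D3(BJ)/def2-SVP in the gas phase. The step as a whole has a reaction energy of -16.5 kcal/mol in electronic energy between the minima at the two ends of the path at ωB97M-V/def2-TZVP//B3LYP-D3(BJ)/def2-SVP in the gas phase.

Can the geometry be estimated in the same way? Among the transition states of the class there is a median C1-N9 length of 2.02 Å at the transition states of the class and a median N9-C8 length of 1.54 Å. At the upper end of the spread stand a 90th-percentile C2-C8 length of 2.14 Å and a 90th-percentile N9-C8 length of 1.61 Å. The optimised saddle point of this reaction shows lengths of 1.75 Å for C2-C8 and 1.99 Å for C1-N9 and 1.57 Å for N9-C8 at the transition state. For the carbon-carbon bond, the class card's estimate of 1.80 Å for C2-C8 at the transition state, made without this reaction, came out 0.05 Å too long. For the new bond to nitrogen, the class card's estimate of 2.02 Å for C1-N9 at the transition state, made without this reaction, came out 0.03 Å too long. For the bond that is given up, the class card's estimate of 1.54 Å for N9-C8 at the transition state, made without this reaction, came out 0.03 Å too short. As to the two bonds at nitrogen, N9-C8 at the transition state, 1.57 Å, is shorter than C1-N9, 1.99 Å.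

Lengths alone do not tell how far a bond has changed, and a measure has to be named: by bond order is meant the Wiberg bond order in the IAO basis, at B3LYP-D3(BJ)/def2-SVP. Which of the changing bonds has come furthest? By that measure C2-C8 is further along than C1-N9 at the transition state, and C2-C8 is further along than N9-C8 at the transition state. Where along the path does the saddle point lie? In the calculation the transition state is central.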